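The terminal alkyne `[CH:5]#[C:9]c1ccc(Br)cc1` has a bromophenyl ring on C9 and a single hydrogen on C5. Its partner `C[B:2](Cl)[Cl:3]` has boron, B2, carrying a methyl group and two chlorines, and one of those chlorines is Cl3. As drawn, the step is `Brc1ccc([C:9]#[CH:5])cc1.C[B:2](Cl)[Cl:3]>>C[B:2](Cl)/[CH:5]=[C:9](/c1ccc(Br)cc1)[Cl:3]`. Two new bonds form, C5-B2 and C9-Cl3, and B2-Cl3 breaks. Boron ends up on the hydrogen-bearing carbon, chlorine ends up on the ring-bearing carbon, and the product `CB(Cl)/C=C(\Cl)c1ccc(Br)cc1` is an alkene that keeps one chlorine and the methyl group on boron. As drawn, from left to right, this step is a haloboration of an alkyne, boron and the halogen adding to one side over four centres.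

Before I plan anything around this step, I want a height for it, and then I want to know what that height depends on. How high is the saddle point? How does the figure move when vibrations and heat enter the count? What happens when the same structures go to other functionals?

Here the level is ωB97M-V/def2-TZVP//B3LYP-D3(BJ)/def2-SVP in the gas phase, energies are told in electronic energy and a barrier is measured from the separated molecules, save where something else is named. On that footing the calculation gives a barrier of 13.8 kcal/mol at ωB97M-V/def2-TZVP//B3LYP-D3(BJ)/def2-SVP in the gas phase, in electronic energy, above the separated molecules. Vibrations come in next, and the figure becomes a barrier of 14.7 kcal/mol at ωB97M-V/def2-TZVP//B3LYP-D3(BJ)/def2-SVP in the gas phase, in electronic energy with zero-point energy, above the separated molecules. The following rung is a barrier of 14.3 kcal/mol at ωB97M-V/def2-TZVP//B3LYP-D3(BJ)/def2-SVP in the gas phase, in enthalpy, above the separated molecules.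

The next rung is the one I plan reactions on. The plain version stands at a barrier of 26.9 kcal/mol at ωB97M-V/def2-TZVP//B3LYP-D3(BJ)/def2-SVP in the gas phase, in free energy (harmonic, 1 atm), above the separated molecules. Going from electronic energy to free energy (harmonic, 1 atm) at B3LYP-D3(BJ)/def2-SVP in the gas phase raises the barrier, counted from the separated molecules, by 13.1 kcal/mol. The treatment of low modes after Grimme gives each vibration an entropy between that of a harmonic oscillator and that of a free rotor, nearer the rotor the softer the vibration, while zero-point energy and enthalpy stay harmonic. With that treatment the saddle point carries a barrier of 28.1 kcal/mol at ωB97M-V/def2-TZVP//B3LYP-D3(BJ)/def2-SVP in the gas phase, in free energy (low modes after Grimme, 1 atm), above the separated molecules. Going from electronic energy to free energy (low modes after Grimme, 1 atm) at B3LYP-D3(BJ)/def2-SVP in the gas phase raises the barrier, counted from the separated molecules, by 14.3 kcal/mol. The standard state is the last switch on this ladder. Changing it gives a barrier of 25.0 kcal/mol at ωB97M-V/def2-TZVP//B3LYP-D3(BJ)/def2-SVP in the gas phase, in free energy (harmonic, 1 M), above the separated molecules. The Grimme count then gives a barrier of 26.2 kcal/mol at ωB97M-V/def2-TZVP//B3LYP-D3(BJ)/def2-SVP in the gas phase, in free energy (low modes after Grimme, 1 M), above the separated molecules.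

Then the same structures go to other levels. One set of structures, the saddle point and the minima on both sides as optimised at B3LYP-D3(BJ)/def2-SVP, gives a barrier in electronic energy above the separated molecules in the gas phase of 9.3 kcal/mol at B3LYP-D3(BJ)/def2-SVP, 6.8 kcal/mol at PBE0-D3(BJ)/def2-SVP, 9.0 kcal/mol at PBE0-D3(BJ)/def2-TZVP and 13.8 kcal/mol at ωB97M-V/def2-TZVP. Set against the level of the geometry, in electronic energy in the gas phase, the change from B3LYP-D3(BJ)/def2-SVP to PBE0-D3(BJ)/def2-SVP//B3LYP-D3(BJ)/def2-SVP lowers the barrier, counted from the separated molecules, by 2.5 kcal/mol. For the other basis set, in electronic energy in the gas phase, the change from B3LYP-D3(BJ)/def2-SVP to PBE0-D3(BJ)/def2-TZVP//B3LYP-D3(BJ)/def2-SVP moves the barrier, counted from the separated molecules, by 0.3 kcal/mol: the two values count as about the same.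

The path ends in a -13.3 kcal/mol reaction energy at B3LYP-D3(BJ)/def2-SVP in the gas phase, in electronic energy, between the minima at the two ends of the path. The step delivers a -11.3 kcal/mol reaction energy at ωB97M-V/def2-TZVP//B3LYP-D3(BJ)/def2-SVP in the gas phase, in electronic energy, between the minima at the two ends of the path.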